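Notes on the step `C#C[C-:5]=[O+:4][CH2:6]O>>C#C[C:5](=[O:4])[CH2:6]O`. Reading the reactant `C#C[C-:5]=[O+:4][CH2:6]O` as drawn: C5 carries the formal negative charge, holds an ethynyl group on one side and is double-bonded to O4 on the other. O4 carries the formal positive charge and is also bonded to the methylene carbon C6, which bears a hydroxyl group. In the product `C#C[C:5](=[O:4])[CH2:6]O` both formal charges are gone, O4 is a carbonyl oxygen bonded to C5 alone, and C6 sits on C5.

So the bookkeeping is short. C6-O4 breaks, C6-C5 forms, and the hydroxymethyl group changes its partner from O4 to the neighbouring C5. The three reacting atoms C5, O4 and C6 make a ring of three atoms at the transition state. The ethynyl group and the hydroxyl group are bystanders in the drawing.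

Questions to carry forward. How stretched is the old bond at the saddle point, and how close is the new one? Which of the two has changed further? Does O4 pick up electron density while C6 is held between two atoms? How high is the barrier, and how do the two sides compare?

Bond orders (Wiberg, IAO basis) and IAO charges are ours, at B3LYP-D3(BJ)/def2-SVP on the geometries of the data set of Grambow, Pattanaik and Green, as is any energy named at that level. The saddle point and the energies at B97-D3/def2-mSVP are that set's own: enthalpies in the gas phase, each side as the set optimised it. The set checked that the motion of the imaginary mode fits the bonds that change, and it reports no path followed down from the saddle point. In the set the step runs the other way round, from the side told here as the product; the barrier at the set's level is counted from the set's own energies of the saddle point and of the side told here as the reactant.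

Geometry comes next. For reference, the calculation has C6-O4 at 1.47 Å in the reactant and C6-C5 at 1.53 Å in the product. The optimised saddle point shows C6-O4 at 1.94 Å and C6-C5 at 2.07 Å at the transition state. The bond orders there come out as a bond order of 0.33 for C6-O4 and a bond order of 0.35 for C6-C5. On how far each has come: C6-O4 has made 68% of its change in bond order, and C6-C5 has made 35% of its change in bond order. At the transition state, C6-C5 is less advanced than C6-O4. On where the saddle point sits between the two sides: the two forming and breaking bonds have made 51% of their change in bond order on average at the transition state, and this is a central transition state.

Now the charge question for O4. The computed values are a charge of -0.26 e on O4 in the reactant and a charge of -0.41 e on O4 at the transition state. For the methylene carbon there is a charge of 0.15 e on C6 in the reactant and a charge of 0.15 e on C6 at the transition state.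

Energies at the end. The computed climb is a barrier above the reactant that comes to 36.8 kcal/mol. Next comes a reaction energy that comes to -55.3 kcal/mol. For the way back there is a reverse barrier above the product that comes to 92.1 kcal/mol.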